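As drawn, `c1ccc([C:2]([CH:3]=[C:6]=[O:7])=[O:5])cc1` carries a phenyl group on C2, the carbonyl carbon that holds O5, and a single hydrogen on C3, while C6 is the central carbon of the ketene unit. In `CO[C:1]#[CH:8]`, a methoxy group sits on C1 and a hydrogen on C8, the two ends of the triple bond. The product is `CO[c:1]1[o:5][c:2](-c2ccccc2)[cH:3][c:6](=[O:7])[cH:8]1`. The step drawn here, read from left to right, is a [4+2] cycloaddition of an alpha-oxoketene with an alkyne to a 4H-pyran-4-one.

Two separate molecules stand on the left and one on the right. The reactants hold a single ring between them, the phenyl ring, and the product holds a new six-membered ring with one oxygen in it. The ketene brings four of the ring atoms, O5, C2, C3 and C6, and the alkyne brings the other two, C1 and C8. Two bonds form. O5-C1 joins the carbonyl oxygen to the alkyne carbon with the methoxy group, and C6-C8 joins the ketene carbon to the alkyne carbon with the hydrogen. No bond is drawn as breaking outright; what is lost is multiple bonding. O5-C2 drops to a single bond, and C3-C6, the carbon-carbon double bond of the ketene, drops to a single bond. C2-C3 rises to a double bond. C1-C8, triple in the alkyne, is a double bond of the ring when the product is written with localised bonds. O5 ends as the ring oxygen, with the methoxy group on C1 at its one side and the phenyl group on C2 at its other.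

Geometries, harmonic frequencies and energies are all computed at B3LYP-D3(BJ)/def2-SVP in the gas phase; for both reaction energies the reactant side's energy is taken off the product side's: a difference between the separate, relaxed molecules of the two sides; in this class two molecules become one. In electronic energy the reaction energy is -75.8 kcal/mol, with zero-point energy -70.2 kcal/mol: this step's correction comes to +5.6 kcal/mol. Every vibration keeps some energy even at absolute zero, its zero-point energy; where two molecules join, part of their translation and rotation turns into new vibrations, which add to the product side's zero-point energy. Over 22,029 computed steps of every class in which two molecules become one (up to 28 non-hydrogen atoms), the middle one of the corrections is +4.5 kcal/mol; four in five stay between +3.4 kcal/mol and +5.6 kcal/mol; for a step whose class is not counted, that gives: electronic reaction energy plus 4.5 kcal/mol, margin 1.1 kcal/mol. That count is mostly of cycloadditions, though, and a whole class of any kind can lie outside its margin. In this class by itself 277 steps are counted: a median correction of +5.6 kcal/mol, with four in five from +5.1 kcal/mol to +6.2 kcal/mol; this step lies inside that range. The class's rule gives a further step's reaction energy with zero-point energy as its electronic reaction energy plus 5.6 kcal/mol, give or take 0.6 kcal/mol, as far as that range reaches from the median; both margins are on the correction between the two kinds of energy, neither on the level's own error. For this step the count of molecules alone leads to -71.3 kcal/mol, the calculation to -70.2 kcal/mol: a gap of 1.1 kcal/mol, inside the count's margin of 1.1 kcal/mol. The class's rule on this step: -75.8 kcal/mol plus 5.6 kcal/mol gives -70.2 kcal/mol, which is the computed value to the tenth; the nearer estimate is the class's.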